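`[H]/N=C(/C)[N:5]=[C:9]=C.[CH4:7]`

What separates the two computed barriers of this step, where does that gap stand among the steps of its class, and what allowance does it leave for a next step of the class? As drawn, N5 bears a carbon that carries a methyl group and an imine nitrogen with one hydrogen, C9 bears a terminal methylene group, and C7 is the carbon of methane, with H7 one of its four hydrogens: `[H]/N=C(/C)[N:5]=[C:9]=C.[CH4:7]>>[H]/N=C(/C)[NH:5][C:9](=C)[CH3:7]`. In this step a carbon-carbon bond forms, a hydrogen-nitrogen bond forms, a carbon-hydrogen bond breaks and a carbon-nitrogen double bond becomes a single bond; the steps of its class, steps that start from two molecules, taken from a public data set and computed anew, all share this pattern of bonds between the same elements. The class takes in which changing bonds share an atom and leaves out all else in a structure; in size the members go up to 10 non-hydrogen atoms. The partner of methane is an open chain in which C9 stands in two double bonds in a row, one to N5 and one to its methylene carbon. Neither N5 nor C9 bears a hydrogen in this molecule, and neither molecule carries a formal charge. In the step, C7-H7 breaks. The N5-H7 bond forms at the nitrogen end of the double bond, and the new C7-C9 bond forms at its carbon end, while N5-C9 drops to a single bond. At the transition state, N5, C9, C7 and H7 form a ring of four atoms. In the product, N5 bears the former H7, and C9 bears C7 as a new methyl group beside its methylene group. Gas phase, electronic energies, barriers from the separated molecules; the geometries come from B3LYP-D3(BJ)/def2-SVP. 74.5 kcal/mol at B3LYP-D3(BJ)/def2-SVP, 76.7 kcal/mol at ωB97M-V/def2-TZVP: this step's barrier moves by +2.2 kcal/mol between the two. Among the 76 steps of its class computed alike the median move is +3.7 kcal/mol; between +1.5 kcal/mol and +6.8 kcal/mol lie eight of ten: this step lies inside that span. What carries over to a next step computed alike is the barrier at B3LYP-D3(BJ)/def2-SVP plus the class's median, with an allowance of 3.1 kcal/mol, as an estimate of the barrier at ωB97M-V/def2-TZVP: the sum lay that near in eight of ten or more of the steps counted. With nothing added this step's barriers at B3LYP-D3(BJ)/def2-SVP and at ωB97M-V/def2-TZVP lie 2.2 kcal/mol apart; adding the median gives 78.2 kcal/mol and leaves 1.5 kcal/mol: within the allowance. This step is itself among the 76 steps counted.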